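`C[C@@H:2]1[N:6]=[N:4][CH2:9][CH:5]=[C:8]1Cl>>C/[CH:2]=[C:8](\Cl)[CH:5]=[CH2:9].[N:6]#[N:4]`

`C[C@@H:2]1[N:6]=[N:4][CH2:9][CH:5]=[C:8]1C1CC1>>C/[CH:2]=[C:8](\C1CC1)[CH:5]=[CH2:9].[N:6]#[N:4]`

Each of the two reactions drawn here, read from left to right, is a retro-Diels-Alder loss of dinitrogen from a 3,6-dihydropyridazine to a diene.

The two structures differ at one position: the chloro member carries a chlorine atom on C8, where the cyclopropyl member carries a cyclopropyl group, joined to C8 through one of its ring carbons. The rest of the two reactants is identical. Each is a six-membered ring, read around as C2, N6, N4, C9, C5 and C8. C2 bears a methyl group and one hydrogen, N6 and N4 are joined by a double bond, C9 is a methylene carbon, and C5 and C8 are joined by the ring's carbon-carbon double bond. In both members C2-N6 and C9-N4 break, which opens the ring, and no bond forms between atoms that were apart. C2-C8 rises to a double bond, C5-C9 rises to a double bond, and C8-C5 drops to a single bond. N4-N6 becomes the triple bond of dinitrogen. The changed group sits on C8, an atom that keeps its three neighbours and stands next to C2, an atom that loses its bond to nitrogen. The products are dinitrogen and an open-chain diene, with the methyl group on C2 and the chlorine atom or cyclopropyl group on C8.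

One set of geometries, from B3LYP-D3(BJ)/def2-SVP, serves both levels; all barriers here are electronic energies in the gas phase; the two barriers have one kind of zero: the reactant at its lowest located minimum; two barriers that lie 1.0 kcal/mol or less apart count as too close to call.

The chloro member's barrier stands at 8.1 kcal/mol and the cyclopropyl member's at 9.5 kcal/mol at B3LYP/def2-SVP; the gap is 1.4 kcal/mol, and the lower barrier is the chloro member's.

The chloro member comes to a barrier of 8.3 kcal/mol at B3LYP-D3(BJ)/def2-SVP, the cyclopropyl member to one of 9.8 kcal/mol, a gap of 1.5 kcal/mol with the chloro member as the lower.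

The chloro member's barrier moves by +0.2 kcal/mol from B3LYP/def2-SVP to B3LYP-D3(BJ)/def2-SVP, the cyclopropyl member's by +0.3 kcal/mol: the gap (the cyclopropyl member's barrier less the chloro member's) goes from +1.4 kcal/mol to +1.5 kcal/mol and so moves by 0.1 kcal/mol.

Taking the counted pairs of the class together, 315 pairs of 253 reactions, a barrier's move has a median size of 0.4 kcal/mol, a gap's move one of 0.3 kcal/mol, and eight of ten gaps move by no more than 0.8 kcal/mol; counted over the 159 pairs whose gap is called at B3LYP/def2-SVP: the same order at B3LYP-D3(BJ)/def2-SVP in 128, the other order in 1, too close to call in 30; this pair is among those counted.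

With a further pair of the class in view, what the gap is at B3LYP/def2-SVP serves as the estimate at B3LYP-D3(BJ)/def2-SVP, and 0.8 kcal/mol is what eight of ten keep within; a single barrier moves further, though by less than twice as much: 0.4 kcal/mol in the median against 0.3 kcal/mol; the 0.8 kcal/mol comes from the spread of the gaps' moves and holds nothing of the error of either level.

This pair's gap moves by 0.1 kcal/mol, within the 0.8 kcal/mol that eight of ten keep; and the order stands: the lower barrier is the chloro member's at B3LYP/def2-SVP and at B3LYP-D3(BJ)/def2-SVP.

How often such an estimate holds was counted on some computed cases of the class; for further cases it may hold less often.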